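`CC(C)(C)CC[S@H+:1][SiH2-:2]`

A: How far has H1 travelled from S1 towards Si2 at the top of this step, and how high is that top?

B: Start with the drawing: `CC(C)(C)CC[S@H+:1][SiH2-:2]>>CC(C)(C)CC[S:1][SiH3:2]`. On the left, S1 is drawn with a formal plus and carries H1, Si2 and a carbon chain in which two methylene groups lead to a tert-butyl group. Si2 is drawn with a formal minus and carries two further hydrogens. On the right both formal signs are gone, S1 has lost its hydrogen and Si2 holds three.

As drawn, from left to right, this step is a shift of a hydrogen from sulfur to silicon in the Lewis adduct of a silylene with a single thiol molecule, the second half of the insertion into the S-H bond, computed in the gas phase.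

One bond forms, Si2-H1, and one breaks, S1-H1. S1 and Si2 are neighbours, so H1 only has to cross between two bonded atoms. What remains open is how stretched the old bond is at the saddle point, how close the new one has come, and where the electrons go.

Take the lengths. The starting structure has S1-H1 at 1.35 Å at the reactant end of the path. The saddle point shows lengths of 1.66 Å for Si2-H1 and 1.62 Å for S1-H1 at the transition state. The product end then has Si2-H1 at 1.49 Å at the product end of the path.

How far has each bond come? Here by bond order is meant the Wiberg bond order in the IAO basis, by charge the IAO charge, at B3LYP-D3(BJ)/def2-SVP. The transition state has Si2-H1 with a bond order of 0.53 at the transition state and S1-H1 with a bond order of 0.45. Si2-H1 has covered 57% of the way to its product bond order, and S1-H1 has covered 56% of the way to its product bond order. Si2-H1 and S1-H1 are about equally far along at the transition state. Along the whole route, the path runs in one stage, and the saddle point is central.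

What happens to the two heavy atoms as the hydrogen crosses? The calculation starts from a charge of -0.08 e on Si2 at the reactant end of the path and a charge of 0.21 e on S1. At the saddle point it has a charge of 0.16 e on Si2 at the transition state and a charge of -0.03 e on S1.

Now the height of the climb. For the energies, the level is ωB97M-V/def2-TZVP//B3LYP-D3(BJ)/def2-SVP in the gas phase, the energies are given in free energy (low modes after Grimme, 1 atm) and a barrier is counted from the minimum at the reactant end of the path, unless something else is named. The hydrogen shift costs a 17.0 kcal/mol barrier at ωB97M-V/def2-TZVP//B3LYP-D3(BJ)/def2-SVP in the gas phase, in free energy (low modes after Grimme, 1 atm), above the minimum at the reactant end of the path.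

And where does the step end? The calculation closes it with a reaction energy of -43.6 kcal/mol at ωB97M-V/def2-TZVP//B3LYP-D3(BJ)/def2-SVP in the gas phase, in free energy (low modes after Grimme, 1 atm), between the minima at the two ends of the path.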